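`CC[C:5](C)=[N+:9]=[N-:6].CO[CH:8]=[CH2:2]`

Notes to self on the bonds in play. C5-C8 forms and N6-C2 forms; those are the two new bonds. The partners are `CC[C:5](C)=[N+:9]=[N-:6]` and `CO[CH:8]=[CH2:2]`, and the product is `CC[C@@:5]1(C)[N:9]=[N:6][CH2:2][C@H:8]1OC`. C5 is the diazo carbon, carrying an ethyl and a methyl group. N6 is the terminal nitrogen, and N9 sits between them. On the alkene side, C8 bears the methoxy group and C2 is the methylene end. As drawn, C5-N9 drops to a single bond and C8-C2 drops to a single bond. The product is a five-membered heterocycle with the methoxy carbon next to the quaternary carbon.

At the saddle point the reacting atoms form a ring of five atoms. The geometry of that saddle point, and of the minima on both sides, was optimised at B3LYP-D3(BJ)/def2-SVP in the gas phase. Every other level is a single point on those structures.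

What I want to keep for later: how high is the barrier at the geometry's own level? What does each of the other levels make of it? And what is the energy of the whole reaction at each of them?

Convention for everything below: barriers are counted from the separated molecules; unless something else is named they are given in electronic energy, in the gas phase, at B3LYP-D3(BJ)/def2-SVP.

Barriers come before anything else. For the climb to the saddle point, with the saddle point and the minima on both sides kept as optimised at B3LYP-D3(BJ)/def2-SVP, the barrier in electronic energy above the separated molecules in the gas phase comes to 13.5 kcal/mol at B3LYP-D3(BJ)/def2-SVP, 12.0 kcal/mol at B3LYP-D3(BJ)/6-31G(d) and 15.2 kcal/mol at PBE0-D3(BJ)/def2-TZVP.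

Now the reaction energies, in the same order of levels. The geometry's own level gives a -30.9 kcal/mol reaction energy in electronic energy between the separate, relaxed molecules of the two sides at B3LYP-D3(BJ)/def2-SVP in the gas phase. The second level on my list yields a -34.6 kcal/mol reaction energy in electronic energy between the separate, relaxed molecules of the two sides at B3LYP-D3(BJ)/6-31G(d)//B3LYP-D3(BJ)/def2-SVP in the gas phase. From the third comes a -36.1 kcal/mol reaction energy in electronic energy between the separate, relaxed molecules of the two sides at PBE0-D3(BJ)/def2-TZVP//B3LYP-D3(BJ)/def2-SVP in the gas phase.

Finally the shifts of the barrier against the geometry's own level. Keeping the same order, in electronic energy in the gas phase, the change from B3LYP-D3(BJ)/def2-SVP to B3LYP-D3(BJ)/6-31G(d)//B3LYP-D3(BJ)/def2-SVP lowers the barrier, counted from the separated molecules, by 1.4 kcal/mol. For the remaining level, in electronic energy in the gas phase, the change from B3LYP-D3(BJ)/def2-SVP to PBE0-D3(BJ)/def2-TZVP//B3LYP-D3(BJ)/def2-SVP raises the barrier, counted from the separated molecules, by 1.8 kcal/mol.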